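`C/[CH:8]=[CH:3]/CO.CC(C)[C:6](=[O:10])[O:7][OH:4]`

The single change sits on C3 of the alkene: the hydroxymethyl member carries a hydroxymethyl group there, the methyl member carries a methyl group there, and nothing else differs. The hydroxymethyl member reacts as `C/[CH:8]=[CH:3]/CO.CC(C)[C:6](=[O:10])[O:7][OH:4]>>C[C@H:8]1[C@H:3](CO)[O:4]1.CC(C)[C:6]([OH:10])=[O:7]`. The methyl member starts from `C/[CH:8]=[CH:3]/C` and meets the same second reactant, `CC(C)[C:6](=[O:10])[O:7][OH:4]`. In the drawing, C8-O4, C3-O4 and H4-O10 form, while O4-H4 and O4-O7 break. The varied group therefore stands directly on an atom that gains a bond.

Several questions are open. What does the change do to the barrier? How long is C3-O4 in each transition state, and how does it stand beside C8-O4? What charge sits on C3, and where does each reaction end?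

What follows is electronic energy at ωB97M-V/def2-TZVP on geometries from B3LYP-D3(BJ)/def2-SVP in the gas phase, with each barrier counted from the separated molecules, wherever nothing else is named. For the barrier itself, going from the methyl member to the hydroxymethyl member lowers the barrier in electronic energy above the separated molecules at ωB97M-V/def2-TZVP//B3LYP-D3(BJ)/def2-SVP in the gas phase by 2.0 kcal/mol, from 21.5 kcal/mol to 19.5 kcal/mol.

Now the two transition states. Bond orders are Wiberg bond orders in the IAO basis and charges are IAO charges, at B3LYP-D3(BJ)/def2-SVP. As for their place on the path, the transition state is early in both members.

The group stands on C3, and the bond to ask about is C3-O4. The hydroxymethyl member has C3-O4 at 2.14 Å at the transition state of the hydroxymethyl member, and the methyl member has C3-O4 at 2.11 Å at the transition state of the methyl member. The companion bond at the other alkene carbon is C8-O4. Within the hydroxymethyl member, C3-O4 at the transition state of the hydroxymethyl member, 2.14 Å, is longer than C8-O4, 2.07 Å, and at the transition state of the hydroxymethyl member, C8-O4 and C3-O4 are about equally far along. Within the methyl member, C8-O4 at the transition state of the methyl member, 2.08 Å, and C3-O4, 2.11 Å, are about the same, and at the transition state of the methyl member, C8-O4 and C3-O4 are about equally far along.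

How has the transfer of H4 from O4 to O10 come along? For the hydroxymethyl member, H4-O10 at the transition state of the hydroxymethyl member, 1.60 Å, is longer than O4-H4, 1.02 Å, and C8-O4 is further along than H4-O10 at the transition state of the hydroxymethyl member. For the methyl member, O4-H4 at the transition state of the methyl member, 1.01 Å, is shorter than H4-O10, 1.62 Å, and at the transition state of the methyl member, C8-O4 is further along than H4-O10.

And the peroxide bond, O4-O7? In the calculation, O4-O7 is further along than O4-H4 at the transition state of the hydroxymethyl member. The optimised structure of the other member shows the same relation: at the transition state of the methyl member, O4-O7 is further along than O4-H4.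

Across the pair, the two members are about the same in the C8-O4 distance, the H4-O10 distance, the O4-H4 distance, the O4-O7 distance, the charge on C8, the charge on O4, the charge on H4, the charge on O7 and the charge on O10, all at the transition state. The charge on C3 stands apart from that list: the charge on C3 at the transition state of the methyl member, -0.03 e, is more positive than that at the transition state of the hydroxymethyl member, -0.07 e.

Where does each reaction end? The reaction energy in electronic energy between the separate, relaxed molecules of the two sides at ωB97M-V/def2-TZVP//B3LYP-D3(BJ)/def2-SVP in the gas phase for the methyl member, -51.8 kcal/mol, is higher than that for the hydroxymethyl member, -53.7 kcal/mol.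

The closing comparison sets the two barriers side by side again: the barrier in electronic energy above the separated molecules at B3LYP-D3(BJ)/def2-SVP in the gas phase for the hydroxymethyl member, 6.6 kcal/mol, is lower than that for the methyl member, 10.2 kcal/mol.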